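Both paths start from the same two molecules, `[CH:4]#[N+:1][CH2-:9]` and `CC(=O)O[CH:7]=[C:3](C)C`. The molecule with the nitrogen has N1 in the middle of a chain of three heavy atoms: C4 carries one hydrogen and is tied to N1 by a triple bond, N1 bears the formal positive charge, and C9 is a methylene end with the formal negative charge. The other molecule holds C7 and C3 in a double bond. C7 carries one hydrogen and the ester oxygen, and C3 carries two methyl groups.

Whichever way the two meet, much of the drawn change is shared. Two new carbon-carbon bonds form, one from each end of the chain, and each reaches one carbon of the double bond. C3-C7 drops to a single bond. Each product is a five-membered ring with one carbon-nitrogen double bond, an ester oxygen on one ring carbon and two methyl groups on another. In both rings N1 stands between C4 and C9, C7 carries four different groups, and C3 has four carbon neighbours.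

The fork lies in which end meets which. Path 2 joins C4 to C3 and C9 to C7: `[CH:4]#[N+:1][CH2-:9].CC(=O)O[CH:7]=[C:3](C)C>>CC(=O)O[C@@H:7]1[CH2:9][N:1]=[CH:4][C:3]1(C)C`. Its product is `CC(=O)O[C@@H:7]1[CH2:9][N:1]=[CH:4][C:3]1(C)C`, with the methylene C9 bonded to C7 and C4 bonded to C3. Path 1 swaps the pairs and joins C4 to C7 and C9 to C3: `[CH:4]#[N+:1][CH2-:9].CC(=O)O[CH:7]=[C:3](C)C>>CC(=O)O[C@H:7]1[CH:4]=[N:1][CH2:9][C:3]1(C)C`. Its product is `CC(=O)O[C@H:7]1[CH:4]=[N:1][CH2:9][C:3]1(C)C`, with C4 bonded to C7 and the methylene C9 bonded to C3. What does each pairing demand on the way to its ring, and does the height of the two saddle points tell them apart?

By bond order is meant the Wiberg bond order in the IAO basis, by charge the IAO charge, at B3LYP-D3(BJ)/def2-SVP. With that measure in hand, take path 2, where C3 with its two methyl groups meets C4, and C7 with its ester oxygen meets the methylene C9. How far have the two new bonds come at its transition state? C4-C3 has covered 26% of the way to its product bond order at the transition state of path 2, and C9-C7 has covered 26% of the way to its product bond order.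

Path 1 makes the other pair: C3 with its two methyl groups meets the methylene C9, and C7 with its ester oxygen meets C4. What do these two new bonds show at their transition state? C4-C7 has covered 26% of the way to its product bond order at the transition state of path 1, and C9-C3 has covered 26% of the way to its product bond order.

How high are the two saddle points? For all energies from here on, the level is ωB97M-V/def2-TZVP//B3LYP-D3(BJ)/def2-SVP in the gas phase and the energies are given in electronic energy, unless something else is named; a barrier is counted from the separated molecules. For the two paths, the barrier in electronic energy above the separated molecules at ωB97M-V/def2-TZVP//B3LYP-D3(BJ)/def2-SVP in the gas phase on path 1, 11.5 kcal/mol, and that on path 2, 10.6 kcal/mol, are about the same.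

Does that separate the paths? The barrier in electronic energy above the separated molecules at ωB97M-V/def2-TZVP//B3LYP-D3(BJ)/def2-SVP in the gas phase of path 2 and that of path 1 lie 0.9 kcal/mol apart, which counts as about the same. On the fork itself, path 2 and path 1 lie too close to name a winner.

Next comes the inner timing of each path. Does one new bond run ahead of its partner on path 2? At the transition state of path 2, C4-C3 and C9-C7 are about equally far along. The same question goes to path 1: C4-C7 and C9-C3 are about equally far along at the transition state of path 1.

Where on the way from the two molecules to the ring do the saddle points stand? The transition state is early in both paths.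

What of the charges on the reacting atoms? At the two ends of the chain, the two paths are about the same in the charge on C4 and the charge on C9, all at the transition state. The atoms that swap partners are C3 and C7. Path 2 has a charge of 0.01 e on C3 at the transition state of path 2 and a charge of -0.02 e on C7. Path 1 has a charge of -0.03 e on C3 at the transition state of path 1 and a charge of 0.02 e on C7.

What of the two rings at the end of each path? The reaction energy in electronic energy between the separate, relaxed molecules of the two sides at ωB97M-V/def2-TZVP//B3LYP-D3(BJ)/def2-SVP in the gas phase on path 2, -75.8 kcal/mol, is lower than that on path 1, -74.1 kcal/mol.

And how does the pair of barriers look at the level of the geometries? The barrier in electronic energy above the separated molecules at B3LYP-D3(BJ)/def2-SVP in the gas phase on path 1, 8.8 kcal/mol, and that on path 2, 8.0 kcal/mol, are about the same.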